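Question: for the cycloaddition `Cl[C:3]1=[CH:1][CH:4]=[CH:7]C1.O=C[CH:8]=[CH2:6]>>O=C[C@H:8]1[C@:3]2(Cl)C[C@@H:7]([CH:4]=[CH:1]2)[CH2:6]1`, how far does the computed barrier differ between the levels at which it was evaluated?

At the saddle point the reacting atoms form a ring of six atoms: C3, C1, C4 and C7 from the diene `Cl[C:3]1=[CH:1][CH:4]=[CH:7]C1`, C6 and C8 from the alkene `O=C[CH:8]=[CH2:6]`. All bonds that change lie in this ring. C3-C8 forms, and C7-C6 forms. C3-C1 drops to a single bond, and C4-C7 drops to a single bond. C1-C4 rises to a double bond. C8-C6 drops to a single bond. The chlorine atom stands on C3 and the aldehyde group on C8, so the new bond C3-C8 joins the two substituted carbons, while C7-C6 joins an unsubstituted ring carbon to the methylene end of the alkene. The product `O=C[C@@H]1C[C@@H]2C=C[C@@]1(Cl)C2` is bicyclic; the methylene group of the diene that takes no part in the bond changes becomes its bridge. The approach is endo, and the alkene partner is s-cis.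

The saddle point and the minima on both sides were optimised at B3LYP-D3(BJ)/def2-SVP in the gas phase. Every other level is a single point on those structures.

Three things are open. What does the dispersion term contribute to the barrier at the level of the geometries? What does the change to each of the two other levels do to the barrier? How high is the barrier at each level?

As a convention, energies are given in electronic energy at B3LYP-D3(BJ)/def2-SVP in the gas phase, unless something else is named, and a barrier is counted from the separated molecules.

The shifts come first. For the dispersion term, at B3LYP-D3(BJ)/def2-SVP, in electronic energy, the D3(BJ) dispersion term lowers the barrier, counted from the separated molecules, by 9.7 kcal/mol. For the next level, going from B3LYP-D3(BJ)/def2-SVP to M06-2X/6-311+G(d,p)//B3LYP-D3(BJ)/def2-SVP, in electronic energy in the gas phase, raises the barrier, counted from the separated molecules, by 3.7 kcal/mol. For the remaining one, going from B3LYP-D3(BJ)/def2-SVP to ωB97X-D/6-311+G(d,p)//B3LYP-D3(BJ)/def2-SVP, in electronic energy in the gas phase, raises the barrier, counted from the separated molecules, by 6.3 kcal/mol.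

Now the barriers themselves, in the same order of levels. The optimisation itself yields a barrier of 5.6 kcal/mol in electronic energy above the separated molecules at B3LYP-D3(BJ)/def2-SVP in the gas phase. With the dispersion term left out, the calculation finds a barrier of 15.3 kcal/mol in electronic energy above the separated molecules at B3LYP/def2-SVP//B3LYP-D3(BJ)/def2-SVP in the gas phase. The first single point with the other basis set has a barrier of 9.3 kcal/mol in electronic energy above the separated molecules at M06-2X/6-311+G(d,p)//B3LYP-D3(BJ)/def2-SVP in the gas phase. The second comes out with a barrier of 11.9 kcal/mol in electronic energy above the separated molecules at ωB97X-D/6-311+G(d,p)//B3LYP-D3(BJ)/def2-SVP in the gas phase.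

The reaction energies are a separate matter and are taken in the same sequence. The optimised minima show a reaction energy of -27.8 kcal/mol in electronic energy between the separate, relaxed molecules of the two sides at B3LYP-D3(BJ)/def2-SVP in the gas phase. Leaving out the dispersion term produces a reaction energy of -18.7 kcal/mol in electronic energy between the separate, relaxed molecules of the two sides at B3LYP/def2-SVP//B3LYP-D3(BJ)/def2-SVP in the gas phase. Next stands a reaction energy of -30.4 kcal/mol in electronic energy between the separate, relaxed molecules of the two sides at M06-2X/6-311+G(d,p)//B3LYP-D3(BJ)/def2-SVP in the gas phase. The final entry is a reaction energy of -30.3 kcal/mol in electronic energy between the separate, relaxed molecules of the two sides at ωB97X-D/6-311+G(d,p)//B3LYP-D3(BJ)/def2-SVP in the gas phase.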